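In `Cl[C:8](=[CH2:4])[CH:6]=[O:9]` the chlorine sits on C8, and C8 also carries the aldehyde group, whose carbon is C6 and whose oxygen is O9; the other end of the carbon-carbon double bond is a bare methylene, C4. In `C1CO[CH:7]=[CH:1]C1` the double bond C7-C1 lies in a six-membered ring: C7 carries the ring oxygen, and C1 carries a ring methylene. The reaction as drawn is `Cl[C:8](=[CH2:4])[CH:6]=[O:9].C1CO[CH:7]=[CH:1]C1>>Cl[C:8]1=[CH:6][O:9][C@@H:1]2CCCO[C@@H:7]2[CH2:4]1`. The step drawn here, read from left to right, is a hetero-Diels-Alder reaction of a heterodiene with an alkene.

The heterodiene is the chain of four atoms O9, C6, C8 and C4, and the alkene is C7-C1 in the ring. Two bonds form, and each joins one molecule to the other. C4-C7 forms between the methylene end and the ring carbon that bears the oxygen. O9-C1 forms between the aldehyde oxygen and the neighbouring ring carbon. Four other bonds change their order. C4-C8 drops to a single bond, C6-O9 drops to a single bond, and C7-C1 drops to a single bond. C8-C6 rises to a double bond. The chlorine stays on C8 throughout. At the saddle point the reacting atoms form a ring of six atoms, and the shape is endo.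

The product `Cl[C:8]1=[CH:6][O:9][C@@H:1]2CCCO[C@@H:7]2[CH2:4]1` has a new six-membered ring, fused to the old one at C7 and C1. C7 now bears the ring oxygen and C4, and C1 bears O9 and the ring methylene. C4 is a ring methylene between C7 and C8, and the chlorine sits on the new double bond.

Both barriers are electronic energies in the gas phase, counted from the separated molecules, on geometries from B3LYP-D3(BJ)/def2-SVP. At B3LYP-D3(BJ)/def2-SVP this step's barrier is 20.6 kcal/mol, at B3LYP-D3(BJ)/def2-TZVP 24.6 kcal/mol: a move by +4.0 kcal/mol. Among the 153 steps of its class computed alike the median move is +3.8 kcal/mol; between +3.0 kcal/mol and +4.5 kcal/mol lie eight of ten: this step lies inside that span. In eight of ten or more of these steps the class's median, added to the barrier at B3LYP-D3(BJ)/def2-SVP, gave the barrier at B3LYP-D3(BJ)/def2-TZVP to within 0.8 kcal/mol: on a next step of the class computed alike allow for that much. Held against this step: the sum, 24.4 kcal/mol, lies 0.2 kcal/mol from the barrier at B3LYP-D3(BJ)/def2-TZVP, 24.6 kcal/mol: inside the allowance.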